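Notes to self on this step: `[Br:1][CH2:9]CCC[N:4](C(C)C)C[C@H]1C(Oc2c1c(c(c(c2C)C)O)C)(C)C>>O1C(C)(C)[C@H](C[N+:4]2([CH2:9]CCC2)C(C)C)c2c(c(c(c(C)c12)C)O)C.[Br-:1]`.

The forecaster thought that the lone pair of N4 would attack C9 from the back and expel bromide. The drawing shows a ring closure in which an amine displaces bromide from its own chain. Reading the drawing: in the reactant N4 carries an isopropyl group, a methylene joined to the ring system, and the four-carbon chain that ends in C9 with Br1 on it. N4-C9 forms and C9-Br1 breaks. The product is a cation with a new five-membered ring, next to a bromide anion.

Barrier first. The forecaster reasoned that a neutral molecule turning into a cation beside bromide would separate charge. It expected nothing but the attraction inside the forming ion pair to pay for that separation, which should push the barrier up. The forecaster judged the amine fairly electron-rich and bromide a good leaving group, and it thought the ring closure would cost little organisation. Those points should pull the barrier down. The short tether should keep N4, C9 and Br1 from lying in one line. The isopropyl group and the substituted methylene should also hinder N4 as it becomes four-coordinate. It guessed a figure for the barrier from these points.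

Then the lengths. The forecaster reasoned that much charge would have to build before the ions gained any electrostatic reward. It therefore expected a stretched C9-Br1 in the transition structure. N4-C9 should be fairly short there, though clearly longer than the final ring bond. The hindrance at N4 should keep it from being any shorter. It guessed a length for each bond.

Now the calculation. Energies and coordinates were obtained with a neural network potential, OrbMol v2. Barriers start from the starting minimum, as gas-phase electronic energy.

The step shows a barrier that comes to 26.7 kcal/mol. The blind guess of 25.0 kcal/mol for the barrier came out 1.7 kcal/mol too low. Next to that sits a 6.0 kcal/mol reaction energy between the minima at either end, the products staying together as an ion pair. The path started from one initial conformer.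

On to the bonds. GFN2-xTB yielded the bond orders, of Wiberg's kind. The calculation yields a bond order of 0.51 for C9-Br1 in the transition structure and a bond order of 0.36 for N4-C9.

The bond to bromine shows C9-Br1 measuring 1.95 Å at the reactant end of the path, beside C9-Br1 at 2.54 Å in the transition structure. The forecast of 2.55 Å for C9-Br1 turned out 0.01 Å too long.

The ring bond comes out as N4-C9 at 1.53 Å at the path's end, beside an N4-C9 length of 2.02 Å at the transition state. The guess of 2.05 Å for N4-C9 came out 0.03 Å too long. The potential mimics ωB97M-V in def2-TZVPD. The uphill reaction energy belongs to the gas phase. A polar solvent stabilises the ammonium and bromide ions, and there such a ring closure runs downhill.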